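`C[S-:4].CC(C)[N+:8](C)(C)[CH3:5]`

The bonds on our board today are two: S4-C5 has to be made and C5-N8 has to be broken, and the reaction as drawn is `C[S-:4].CC(C)[N+:8](C)(C)[CH3:5]>>C[S:4][CH3:5].CC(C)[N:8](C)C`. Let us read the left side with care. On one partner, `C[S-:4]`, the sulfur S4 carries a methyl group and a formal negative charge. On the other, `CC(C)[N+:8](C)(C)[CH3:5]`, the nitrogen N8 carries a formal positive charge and four carbon groups: an isopropyl group and three methyl groups, and one of those three methyl groups is C5.

The step drawn here, read from left to right, is a bimolecular nucleophilic substitution at an onium salt by an anion.

Now the right side. C5 stands on S4 in `C[S:4][CH3:5]`, a neutral molecule with two methyl groups on sulfur. N8 keeps the isopropyl group and the other two methyl groups in `CC(C)N(C)C`, and it is neutral as well. So the methyl carbon C5 is the one atom that changes partners, and the negative and the positive formal charge of the left side are both gone on the right.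

Everything we ask from here on concerns C5 and its two neighbours, S4 and N8. We want the place of the transition state on the path, the height of the climb, and how the two ends of the path compare.

We need our terms on the board. The level is B3LYP-D3(BJ)/ma-def2-SVP (with p functions on hydrogen) in a conductor-like polarizable continuum model of acetonitrile, the energies are given in electronic energy and a barrier is counted from the complex of the two partners, unless something else is named; the geometries were optimised in that medium too. Bond orders are Wiberg bond orders in the IAO basis and charges are IAO charges. Along the path the bonds change in one stage.

Our eyes go to S4-C5 and C5-N8. 4% into the stretch of the path in which the bonds change, the electronic energy at B3LYP-D3(BJ)/ma-def2-SVP (with p functions on hydrogen) in a conductor-like polarizable continuum model of acetonitrile stands at 9.2 kcal/mol above the complex of the two partners; S4-C5 is 2.83 Å long (bond order 0.07), C5-N8 is 1.59 Å long (0.86).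

Where does the transition state lie? The transition state lies at 47% of the stretch of the path in which the bonds change.

How far have the bond changes come there? Judged by how far the bond changes have come at the transition state, 50% on average (under 40% early, over 60% late), the transition state is central; the per cent of the stretch says where it lies on the way, which is another measure.

And how high is the climb? The calculation gives a 24.3 kcal/mol barrier in electronic energy above the complex of the two partners at B3LYP-D3(BJ)/ma-def2-SVP (with p functions on hydrogen) in a conductor-like polarizable continuum model of acetonitrile. Beside it we place a 27.5 kcal/mol barrier in electronic energy above the complex of the two partners at ωB97M-V/def2-TZVP//B3LYP-D3(BJ)/ma-def2-SVP (with p functions on hydrogen) in a conductor-like polarizable continuum model of acetonitrile.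

Back to C5, where S4-C5 and C5-N8 meet. 49% into the stretch of the path in which the bonds change, the electronic energy at B3LYP-D3(BJ)/ma-def2-SVP (with p functions on hydrogen) in a conductor-like polarizable continuum model of acetonitrile stands at 24.3 kcal/mol above the complex of the two partners; S4-C5 is 2.43 Å long (bond order 0.50), C5-N8 is 2.04 Å long (0.41).

The path goes on beyond the point at 49% of that stretch: the energy there is still 31.9 kcal/mol above the minimum at the product end of the path. The step as a whole has a reaction energy that comes to -7.6 kcal/mol in electronic energy between the minima at the two ends of the path at B3LYP-D3(BJ)/ma-def2-SVP (with p functions on hydrogen) in a conductor-like polarizable continuum model of acetonitrile.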